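`C[C:4]#[C:8]O.N[C:2](=[CH2:3])[CH3:7]`

Before any number is trusted, what has to happen to the atoms? Two bonds are made: C3-C4 forms between the two molecules, and H7-C8 forms on the neighbouring alkyne carbon. One bond is given up: C7-H7 breaks. The reactants are `C[C:4]#[C:8]O` and `N[C:2](=[CH2:3])[CH3:7]`, and the product is `C/[C:4](=[CH:8]\O)[CH2:3][C:2](N)=[CH2:7]`.

The drawn structures carry the rest of the bookkeeping. C7-C2 rises to a double bond. C2-C3 drops to a single bond. The alkyne bond C8-C4 is left as the double bond of the product. C2 keeps its amino group throughout, and C8 keeps its hydroxyl group. At the saddle point the reacting atoms form a ring of six atoms: C2, C3, C4, C8, H7 and C7.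

The saddle point and the minima on both sides of it were optimised at B3LYP-D3(BJ)/def2-SVP in the gas phase. Every other level is a single point on those geometries. A sceptic then has two things to ask. How much does the height of this barrier move when the level is changed? And what is the height at each level?

An energy means nothing until its convention is fixed, and here energies are given in electronic energy at B3LYP-D3(BJ)/def2-SVP in the gas phase, unless something else is named, and a barrier is counted from the separated molecules.

The shifts come in the order of the levels' names. What does leaving out the correction term in the name do? The calculation gives a plain answer: set against B3LYP-D3(BJ)/def2-SVP, B3LYP/def2-SVP//B3LYP-D3(BJ)/def2-SVP raises the barrier, counted from the separated molecules, by 6.4 kcal/mol, both in electronic energy in the gas phase. What does the next level do? Here the calculation finds that set against B3LYP-D3(BJ)/def2-SVP, M06-2X/def2-TZVP//B3LYP-D3(BJ)/def2-SVP raises the barrier, counted from the separated molecules, by 8.6 kcal/mol, both in electronic energy in the gas phase. And the remaining level? According to the calculation, set against B3LYP-D3(BJ)/def2-SVP, ωB97M-V/def2-TZVP//B3LYP-D3(BJ)/def2-SVP raises the barrier, counted from the separated molecules, by 7.9 kcal/mol, both in electronic energy in the gas phase.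

What, then, are the heights themselves, taken in the same order? The calculation gives a barrier of 28.5 kcal/mol in electronic energy above the separated molecules at B3LYP-D3(BJ)/def2-SVP in the gas phase. Next it gives a barrier of 35.0 kcal/mol in electronic energy above the separated molecules at B3LYP/def2-SVP//B3LYP-D3(BJ)/def2-SVP in the gas phase. After that it gives a barrier of 37.1 kcal/mol in electronic energy above the separated molecules at M06-2X/def2-TZVP//B3LYP-D3(BJ)/def2-SVP in the gas phase. The calculation closes the series with a barrier of 36.4 kcal/mol in electronic energy above the separated molecules at ωB97M-V/def2-TZVP//B3LYP-D3(BJ)/def2-SVP in the gas phase.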